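In the step `COC(=O)C[S@@:3](=[O:5])[S:8][CH:2]1CCCC1>>COC(=O)C[S:3][OH:5].C1CC[C:2](=[S:8])C1`, S3 carries O5, S8 and a methylene group that leads on to the ester group, while S8 is joined to C2, a ring carbon that holds H2. S3 is drawn with a defined configuration in the reactant. As drawn, from left to right, this step is a syn elimination of a thiosulfinate over five centres, giving a thiocarbonyl compound and a sulfenic acid. On the right-hand side, S3 keeps the methylene group and the ester group in the sulfenic acid `COC(=O)C[S:3][OH:5]`, where O5 now bears the former H2. C2 keeps its ring in the thiocarbonyl compound `S=C1CCCC1`.

The drawings fix the bond changes. H2-C2 breaks, H2-O5 forms and S8-S3 breaks. C2-S8 rises to a double bond and S3-O5 drops to a single bond. At the transition state, H2, C2, S8, S3 and O5 form a ring of five atoms. What the drawings leave open can be put as three questions. How high is the barrier of this saddle point? From which point on the reactant side is it counted, and how does the number move from one level of theory to another? Where does the step end in energy?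

Unless something else is named, an energy here is an electronic energy at ωB97M-V/def2-TZVP on geometries from B3LYP-D3(BJ)/def2-SVP in the gas phase and a barrier is counted from the reactant at its lowest located minimum. For this saddle point the calculation finds a barrier that comes to 25.9 kcal/mol in electronic energy above the reactant at its lowest located minimum at ωB97M-V/def2-TZVP//B3LYP-D3(BJ)/def2-SVP in the gas phase.

Only one molecule enters the step, so there are no two partners to separate. The path itself, however, begins at a minimum of the reactant, and that minimum is a starting point of its own. The same saddle point then shows a barrier that comes to 25.6 kcal/mol in electronic energy above the minimum at the reactant end of the path at ωB97M-V/def2-TZVP//B3LYP-D3(BJ)/def2-SVP in the gas phase.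

The next variable is the level of theory, with the structures held fixed. On those geometries, the barrier in electronic energy above the reactant at its lowest located minimum in the gas phase, always with the saddle point and the minima on both sides as optimised at B3LYP-D3(BJ)/def2-SVP, comes to 13.8 kcal/mol at B3LYP-D3(BJ)/def2-SVP, 18.1 kcal/mol at B3LYP-D3(BJ)/6-31G(d), 17.3 kcal/mol at ωB97X-D/def2-SVP and 25.9 kcal/mol at ωB97M-V/def2-TZVP. Measured from the level of the geometries, in electronic energy in the gas phase, the change from B3LYP-D3(BJ)/def2-SVP to B3LYP-D3(BJ)/6-31G(d)//B3LYP-D3(BJ)/def2-SVP raises the barrier, counted from the reactant at its lowest located minimum, by 4.3 kcal/mol. Likewise, in electronic energy in the gas phase, the change from B3LYP-D3(BJ)/def2-SVP to ωB97X-D/def2-SVP//B3LYP-D3(BJ)/def2-SVP raises the barrier, counted from the reactant at its lowest located minimum, by 3.5 kcal/mol.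

There remains the far end of the path, where the two products stand. The path ends with a -9.9 kcal/mol reaction energy in electronic energy between the minima at the two ends of the path at B3LYP-D3(BJ)/def2-SVP in the gas phase. The step closes with a -1.1 kcal/mol reaction energy in electronic energy between the minima at the two ends of the path at ωB97M-V/def2-TZVP//B3LYP-D3(BJ)/def2-SVP in the gas phase.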